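`COC(=O)C[N+:3](=[CH2:2])[O-:4].O=C1OC[CH:1]=[CH:6]1`

What has to happen for these two molecules to become one? C2-C6 forms and O4-C1 forms; those are the two new bonds. Beside them, C2-N3 drops to a single bond, and C6-C1 drops to a single bond as well. The partners are `COC(=O)C[N+:3](=[CH2:2])[O-:4]`, which carries C2, N3 and O4 in a row, and `O=C1OC[CH:1]=[CH:6]1`, a lactone ring of five atoms that holds C1 and C6 next to each other. The product is `COC(=O)C[N:3]1[CH2:2][C@H:6]2C(=O)OC[C@H:1]2[O:4]1`.

What does the saddle point look like? There the reacting atoms form a ring of five atoms, and the approach is endo. Its geometry, and those of the minima on both sides, were optimised at B3LYP-D3(BJ)/def2-SVP in the gas phase; every other level is a single point on those geometries.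

A sceptic now asks two things. How high is the barrier, and how much of that answer belongs to the level at which it is asked? Before any energy, the convention has to be fixed: energies are given in electronic energy at B3LYP-D3(BJ)/def2-SVP in the gas phase, unless something else is named, and a barrier is counted from the separated molecules.

What does a change of basis set alone do to the number? In the calculation, going from B3LYP-D3(BJ)/def2-SVP to B3LYP-D3(BJ)/6-31G(d)//B3LYP-D3(BJ)/def2-SVP, in electronic energy in the gas phase, moves the barrier, counted from the separated molecules, by 0.0 kcal/mol, which counts as about the same. And what comes of changing to the third level? Here going from B3LYP-D3(BJ)/def2-SVP to M06-2X/6-311+G(d,p)//B3LYP-D3(BJ)/def2-SVP, in electronic energy in the gas phase, raises the barrier, counted from the separated molecules, by 5.3 kcal/mol.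

With the shifts known, what are the barriers themselves, level by level? The computed answer is that, keeping the structures of the saddle point and of the minima on both sides as B3LYP-D3(BJ)/def2-SVP gave them, the barrier in electronic energy above the separated molecules in the gas phase is 0.0 kcal/mol at B3LYP-D3(BJ)/def2-SVP, 0.0 kcal/mol at B3LYP-D3(BJ)/6-31G(d) and 5.3 kcal/mol at M06-2X/6-311+G(d,p).

What remains to be known is where the step ends in energy. At the geometry's own level the product side stands at a -33.8 kcal/mol reaction energy in electronic energy between the separate, relaxed molecules of the two sides at B3LYP-D3(BJ)/def2-SVP in the gas phase. The second level yields a -35.0 kcal/mol reaction energy in electronic energy between the separate, relaxed molecules of the two sides at B3LYP-D3(BJ)/6-31G(d)//B3LYP-D3(BJ)/def2-SVP in the gas phase. For the third, the single points come to a -36.2 kcal/mol reaction energy in electronic energy between the separate, relaxed molecules of the two sides at M06-2X/6-311+G(d,p)//B3LYP-D3(BJ)/def2-SVP in the gas phase.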